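`[RhH:1]<-1(<-[C-:4]#[O+])(<-[P](C2CCCCC2)(C2CCCCC2)C2CCCCC2)(<-[CH:5]([C@@H](c2cc(OC)ccc2)CC(=O)c2ccc(OC)cc2)=[CH2:3]1)<-[C-]#[O+]`

The organic partner is a terminal alkene, C5 and C3, held side-on on Rh1, and its C3 end is a bare methylene. C5 carries a long substituent: a stereogenic carbon with a phenyl ring bearing a methoxy group at the meta position, then a methylene, then a ketone whose aryl ring bears a methoxy group at the para position. Here is the whole step: `[RhH:1]<-1(<-[C-:4]#[O+])(<-[P](C2CCCCC2)(C2CCCCC2)C2CCCCC2)(<-[CH:5]([C@@H](c2cc(OC)ccc2)CC(=O)c2ccc(OC)cc2)=[CH2:3]1)<-[C-]#[O+]>>[Rh:1]([C@H:5]([C@@H](c1cccc(OC)c1)CC(=O)c1ccc(cc1)OC)[CH3:3])(<-[C-]#[O+])(<-[P](C1CCCCC1)(C1CCCCC1)C1CCCCC1)<-[C-:4]#[O+]`. The change drawn is an insertion of an alkene into a rhodium-hydrogen bond that gives the branched alkyl. What else sits on the metal, besides the hydride H1? At the start Rh1 carries tricyclohexylphosphine and two carbon monoxide ligands. All the figures you meet below have a single origin. Both geometries and energies were produced by a neural network potential named OrbMol v2. Which atoms move? By the drawing, C3-H1 forms, and Rh1-H1 and Rh1-C3 break. In the end drawing C3 is a methyl group and C5 remains attached to Rh1, while the ketone and both methoxy groups ride along as spectators.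

The drawing leaves two questions open. How does the alkene lie on the metal? The alkene starts turned across the bond from Rh1 to H1 and must line up on the way. Were other arrangements around Rh1 tried? Forms with the ligands rearranged were not computed.

Now follow the atoms, beginning with the travelling hydrogen. Rh1-H1 goes from 1.56 Å at the start to 1.63 Å at the transition state. At the saddle point C3-H1 is 1.57 Å, at the end 1.09 Å. What happens to the alkene carbons? C5-C3 is 1.38 Å at the start, 1.43 Å at the saddle point and 1.54 Å at the end. Rh1-C3 is 2.26 Å at the saddle, and Rh1-C5 stands at 2.16 Å in the transition state. What is the shape of the core that carries H1 across? The angle C5-Rh1-H1 is 76° in the transition structure, and the angle Rh1-H1-C3 is 90° in the transition state. And the labelled carbonyl, C4, on the metal? Rh1-C4 is 1.93 Å at the start and 1.90 Å at the transition state.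

Where do the energies come from? OrbMol v2 approximates ωB97M-V/def2-TZVPD; a small network trained at this level on similar steps corrected the electronic energies. Keep one caveat in mind as you read them. Zero-point energy is not part of the electronic energies, while a hydrogen moves in this step. The zero is the starting form, in gas-phase electronic energy. From there you face a climb of 13.7 kcal/mol to the saddle point. The barrier is that of a single starting conformer. The end lies 3.1 kcal/mol below the start, and that leaves a barrier that comes to 16.8 kcal/mol for the way back.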